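In `CC[N:2]=[N+:5]=[N-:6].CS(=O)(=O)[C:1]#[N:9]>>CC[n:2]1[n:5][n:6][n:9][c:1]1S(C)(=O)=O`, two new bonds have to be made, N2-C1 and N6-N9, and nothing drawn on the left is torn apart: C1 stays joined to N9, and N5 stays joined to N6. N2 is the end of the azide that carries the ethyl group, and N6 is its other end. In the azide as drawn, N5 bears the positive formal charge and N6 the negative one. C1 and N9 are drawn with a triple bond, and C1 also carries the methylsulfonyl group. In the product, N2, N5, N6, N9 and C1 form a five-membered ring, with the ethyl group on N2 and the methylsulfonyl group on C1.

The step drawn here, read from left to right, is a 1,3-dipolar cycloaddition of an organic azide to a cyano group.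

What has to be known before a barrier can be quoted at all? To begin with, where the structures come from. The saddle point and the minima on both sides were optimised at B3LYP-D3(BJ)/def2-SVP in gas phase, and every other level in this text is a single point on those geometries. Three questions are open. How high does the saddle point stand above the two separate molecules? How much energy separates the two sides of the step? And how far do these numbers differ from level to level?

Unless something else is named, an energy here is an electronic energy at B3LYP-D3(BJ)/def2-SVP in the gas phase and a barrier is counted from the separated molecules. For the step as drawn, the calculation finds a 4.3 kcal/mol barrier at B3LYP-D3(BJ)/def2-SVP in the gas phase, in electronic energy, above the separated molecules. The two sides of the step are separated by a reaction energy of -45.6 kcal/mol at B3LYP-D3(BJ)/def2-SVP in the gas phase, in electronic energy, between the separate, relaxed molecules of the two sides.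

How much of that depends on the basis set, with the geometries left as they are? The next level to ask is B3LYP-D3(BJ)/6-31G(d). The saddle point there carries a 6.1 kcal/mol barrier at B3LYP-D3(BJ)/6-31G(d)//B3LYP-D3(BJ)/def2-SVP in the gas phase, in electronic energy, above the separated molecules. For the step as a whole, this level has a reaction energy of -45.5 kcal/mol at B3LYP-D3(BJ)/6-31G(d)//B3LYP-D3(BJ)/def2-SVP in the gas phase, in electronic energy, between the separate, relaxed molecules of the two sides. In electronic energy in the gas phase, the change from B3LYP-D3(BJ)/def2-SVP to B3LYP-D3(BJ)/6-31G(d)//B3LYP-D3(BJ)/def2-SVP raises the barrier, counted from the separated molecules, by 1.8 kcal/mol.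

The same question goes to B3LYP-D3(BJ)/def2-TZVP. What is the barrier now? The computed answer is an 11.8 kcal/mol barrier at B3LYP-D3(BJ)/def2-TZVP//B3LYP-D3(BJ)/def2-SVP in the gas phase, in electronic energy, above the separated molecules. The two sides of the step stand apart by a reaction energy of -36.4 kcal/mol at B3LYP-D3(BJ)/def2-TZVP//B3LYP-D3(BJ)/def2-SVP in the gas phase, in electronic energy, between the separate, relaxed molecules of the two sides. In electronic energy in the gas phase, the change from B3LYP-D3(BJ)/def2-SVP to B3LYP-D3(BJ)/def2-TZVP//B3LYP-D3(BJ)/def2-SVP raises the barrier, counted from the separated molecules, by 7.5 kcal/mol.

One level remains. What does it make of the same structures? Here the calculation arrives at a 10.0 kcal/mol barrier at M06-2X/6-311+G(d,p)//B3LYP-D3(BJ)/def2-SVP in the gas phase, in electronic energy, above the separated molecules. The step as a whole comes with a reaction energy of -45.1 kcal/mol at M06-2X/6-311+G(d,p)//B3LYP-D3(BJ)/def2-SVP in the gas phase, in electronic energy, between the separate, relaxed molecules of the two sides. In electronic energy in the gas phase, the change from B3LYP-D3(BJ)/def2-SVP to M06-2X/6-311+G(d,p)//B3LYP-D3(BJ)/def2-SVP raises the barrier, counted from the separated molecules, by 5.7 kcal/mol.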